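The forecaster could see the drawn structures, the list of bonds that change and the kind of energy asked for; it could see no length, no bond order and no energy. The step is `[H]/N=[C:5](\C)[CH2:4][CH:2](C(=C)C)[NH2:9]>>C=C(C)[CH:2]=[CH2:4].[H]/N=[C:5](\C)[NH2:9]`. In the reactant `[H]/N=[C:5](\C)[CH2:4][CH:2](C(=C)C)[NH2:9]` the imine carbon C5 carries a methyl group and the methylene carbon C4. C4 is bonded to C2, and C2 carries both the amino nitrogen N9 and an isopropenyl group. On the product side stand two molecules, `C=C(C)[CH:2]=[CH2:4]` and `[H]/N=[C:5](\C)[NH2:9]`. Between the two drawings C5-N9 forms, C5-C4 breaks and N9-C2 breaks, while C2-C4 rises to a double bond. The reacting atoms C5, C4, C2 and N9 form a ring of four atoms at the transition state.

The forecaster reasoned that a four-membered arrangement exchanging two single bonds would be electronically unfavourable and that the barrier should therefore stand high. It thought that several features would bring the value down somewhat. The lone pair on N9 was expected to attack C5, which to the forecaster gave the transition state the character of a nucleophilic addition. The forecaster argued that the allylic position of C2 should weaken the bond to N9 and should steady whatever charge or radical character develops there. It expected in addition that both products would be helped by conjugation. From these considerations the forecaster inferred its value for the barrier.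

On geometry, the forecaster pictured the nitrogen adding readily to the imine carbon, so that C5-N9 should be largely made at the transition state and should have close to the length of an ordinary single bond. The forecaster thought that the energetic maximum would lie in the cleavage of the carbon-carbon bond and in the loss of the bond from N9 to C2. It expected C5-C4 to be considerably stretched. With one bond almost made and the other well broken, the forecaster judged that the transition state would be late.

The RGD1 data set gives the saddle point and the energies: electronic energies at B3LYP-D3/TZVP in the gas phase, each side as the set optimised it, each molecule on its own. Ours, on the set's geometries, are the bond orders (Wiberg, IAO basis) and the IAO charges, at B3LYP-D3(BJ)/def2-SVP. The set assigned the saddle point to this reaction with a trained classifier, and it reports no path followed from it at a DFT level.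

The new bond comes up as the opening question on geometry. The optimised saddle point has C5-N9 measuring 1.52 Å at the transition state, with a bond order of 0.87 for C5-N9. On this distance: the forecast of 1.50 Å for C5-N9 came out 0.02 Å too short, which counts as a hit. The carbon-carbon bond of the four-membered ring is taken next. The same structure shows C5-C4 measuring 1.73 Å and a bond order of 0.69 for C5-C4. The forecast of 2.10 Å for C5-C4 came out 0.37 Å too long. The third bond on the list joins the nitrogen to the allylic carbon. Here the calculation finds N9-C2 measuring 1.97 Å, and the bond order of C5-C4 at the transition state, 0.69, is larger than that of N9-C2, 0.45. The bond that becomes the double bond of the diene has a bond order of 1.14 for C2-C4 at the transition state.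

Each bond order can be set against its values on the reactant side and the product side, which gives a share of change for each bond. For the bond that forms, C5-N9 has made 74% of its change in bond order at the transition state. For the two that break, C5-C4 has made 31% of its change in bond order, and N9-C2 has made 55% of its change in bond order. Among the three, C5-N9 is further along than N9-C2 at the transition state, and at the transition state, C5-C4 is less advanced than N9-C2. As a single figure for the saddle point, the three forming and breaking bonds have made 53% of their change in bond order on average at the transition state. Regarding the position of the transition state, the blind forecast that the transition state would be late does not hold: the saddle point is central.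

The energies remain. The two sides differ by a 6.7 kcal/mol reaction energy. For the back reaction the data set has a reverse barrier above the separate products that comes to 60.8 kcal/mol. In the forward direction the fragmentation faces a barrier above the reactant that comes to 67.5 kcal/mol. As to this height, the blind forecast of 75.0 kcal/mol for the barrier came out 7.5 kcal/mol too high.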